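Both sides of the step carry the same molecule: every bond survives, each ring stays intact, and the drawing of the start serves equally for the end. The step, each time, is a rotation around the bond that joins two aromatic rings, through the plane. In each case a benzene ring forms one side of that axis and a fused ring system the other, and the question turns on the atoms flanking the bond. A neural network potential named OrbMol v2 produced the energies and structures.

The first molecule is compound P, `c1c[c:6](CO)[c:4](-[c:2]2[c:7]3c(cc[n:1]2)[nH]c([cH:8]3)C(C)(C)O)[cH:5]c1`. Its axis runs from C2, in the pyridine ring of a pyridine fused to a pyrrole, to C4 of a benzene ring. Next to the axis of compound P, C6 bears a methylene carbon, C5 bears a hydrogen, C7 belongs to a fused ring and N1 is bare. In the flat form of compound P C7 lines up with C5, and N1 with C6. At the top of the barrier the twist about C2-C4 of compound P comes to 1°; it is about 50° in the starting form and about 45° in the final form. The hydrogen H8 sits on the pyrrole carbon attached to C7. Where C7 of compound P passes C5, the nearest approach is H8···H5 at 1.76 Å.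

The second molecule is compound Q, `[c:12]1(-[c:15]2[n:14][nH]c3[c:11]2ccc(F)c3)[c:9](ccc[cH:13]1)[NH:10]C(/C=C/CN(C)C)=O`. Here C12 of a benzene ring meets C15 in the pyrazole ring of an indazole. Around C12-C15 of compound Q, C9 bears a nitrogen substituent, C13 bears a hydrogen, C11 belongs to a fused ring and N14 is bare. At the top of the barrier C9 of compound Q faces N14 and C13 faces C11. In the starting form the twist about C12-C15 of compound Q is about 40°, at the top of the barrier 0°, in the final form about 40°. The hydrogen H10 sits on the amide nitrogen attached to C9. On the edge where C9 of compound Q faces N14, the closest contact at the top of the barrier is H10···N14 at 1.82 Å.

The third molecule is compound R, `CC(C)c1cccc(C(C)C)c1NC(=O)[NH:17][c:24]1nc2cccc[c:19]2[n:18]1-[c:23]1[cH:16]ccc[c:21]1[N:22](C)C`. Its axis links N18, in the imidazole ring of a benzimidazole, to C23 of a benzene ring. Of the four atoms beside the axis of compound R, C19 belongs to a fused ring, C24 bears a nitrogen substituent, C16 bears a hydrogen and C21 bears a nitrogen substituent. Going through the plane brings C24 of compound R past C16 and C19 past C21. In the starting form the twist of one ring against the other of compound R is about 55°, at the top of the barrier 8°, in the final form about 70°. The urea nitrogen N17 is attached to C24, and N22 carries methyl groups. Where C24 of compound R passes C16, N17···H16 closes to 2.05 Å at the top of the barrier. C21-N22 of compound R turns as well on the way. The potential was trained to match ωB97M-V/def2-TZVPD.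

How do the barriers of these molecules rank, from the lowest to the highest? The zero is the starting form, with gas-phase electronic energy. The profiles give a climb of 8.0 kcal/mol to the saddle point for compound P and a 2.6 kcal/mol barrier for compound Q. The remaining profile contains a saddle point 26.2 kcal/mol above the start for compound R. One starting conformer of each molecule was followed. The step of compound P ends 3.5 kcal/mol above its start, while the end of compound Q lies at 0.0 kcal/mol against the start, which counts as level. The end of compound R lies 3.6 kcal/mol above the start. These molecules differ in more than the groups next to the axis. Compound P holds a hydroxyl group and methyl groups on a carbon attached to its pyrrole ring; compound Q has a fluorine on its indazole and an amide chain ending in a dimethylamino group; compound R has a urea whose outer nitrogen carries a benzene ring with isopropyl groups at both positions beside the attachment. A single way over the top was located per molecule, and more may exist. Reading the heights in turn answers the ranking question. From the lowest barrier to the highest the order is compound Q, compound P, compound R.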